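In `CCOC(=O)[C:1]#[N+:3][S-:5].C1CC[C:6](=[O:4])C1>>CCOC(=O)[C:1]1=[N:3][S:5][O:4][C:6]12CCCC2`, two bonds have to be made: C1-C6 and S5-O4. No pair of atoms bonded on the left comes apart on the right. C6-O4, the carbonyl bond of the ketone, drops to a single bond. C1-N3 is drawn triple on the left and double on the right. The left-hand partner carries an ethyl ester group on C1; C1 is joined to N3, which bears a formal positive charge, and N3 is joined to S5, which bears a formal negative charge. C1, N3 and S5 thus form a three-atom unit with S5 at one end and C1 at the other. The ketone partner has a five-membered ring. Its carbonyl group offers C6 and O4 as the two atoms that receive the ends of that unit: C1 goes to C6, and S5 goes to O4. The atoms C1, N3, S5, O4 and C6 therefore close into a ring. The product holds two five-membered rings that share a single carbon atom. The formal charges of the left-hand partner are gone in the drawn product. The ester group and the four methylene groups of the ketone ring carry none of the changing bonds.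

As drawn, from left to right, this step is a 1,3-dipolar cycloaddition of a nitrile sulfide to a carbonyl group. This way round is one of two ways in which these two partners could add; calculation alone does not settle which way such partners take in an experiment.

For the numbers that follow, unless the sentence names something else, read every energy as electronic energy at B3LYP-D3(BJ)/def2-SVP in the gas phase and every barrier as measured from the complex of the two partners. The charges are IAO charges and the bond orders are of Wiberg's kind, in the IAO basis. Along the path the bonds change in one stage.

How far apart do C1 and C6, and S5 and O4, stand in the stretch in which the bonds change? The point at 26% of the stretch of the path in which the bonds change has an electronic energy at B3LYP-D3(BJ)/def2-SVP in the gas phase of 21.2 kcal/mol above the complex of the two partners, with 2.22 Å for C1-C6 (bond order 0.20), 2.49 Å for S5-O4 (0.13). Where does the transition state lie? 44% of the stretch of the path in which the bonds change lies before the transition state. Judged by how far the bond changes have come, the transition state is early. How high does the transition state stand? The climb comes out as a barrier of 25.1 kcal/mol above the complex of the two partners, in electronic energy at B3LYP-D3(BJ)/def2-SVP in the gas phase. Beside it stands a barrier of 24.6 kcal/mol above the complex of the two partners, in electronic energy at ωB97M-V/def2-TZVP//B3LYP-D3(BJ)/def2-SVP in the gas phase.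

How close do C1 and C6, and S5 and O4, stand at the far end of the stretch in which the bonds change? The point at 97% of the stretch of the path in which the bonds change has an electronic energy at B3LYP-D3(BJ)/def2-SVP in the gas phase of 2.0 kcal/mol above the complex of the two partners, with 1.55 Å for C1-C6 (bond order 0.94), 1.92 Å for S5-O4 (0.77). From the point at 97% of that stretch the energy has 12.8 kcal/mol yet to fall to the minimum at the product end of the path. The calculation gives the step a reaction energy that comes to -10.8 kcal/mol between the minima at the two ends of the path, in electronic energy at B3LYP-D3(BJ)/def2-SVP in the gas phase. With the geometries unchanged, a better level, ωB97M-V/def2-TZVP, gives this step a reaction energy of -26.0 kcal/mol.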